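Which bonds have to be made and broken in `[N-:7]=[N+:9]=[O:8].c1ccc([C:2]#[CH:3])nc1>>c1ccc(-[c:2]2[n:7][n:9][o:8][cH:3]2)nc1`? O8-C3 and N7-C2 are the two new bonds, and each joins an end of one molecule to an end of the other.

As drawn, from left to right, this step is a 1,3-dipolar cycloaddition of nitrous oxide to an alkyne.

What are the two molecules? Nitrous oxide, `[N-:7]=[N+:9]=[O:8]`, is a chain of three atoms, with N9 in the middle bearing the formal positive charge, N7 at one end bearing the formal negative charge, and O8 at the other end. The second molecule, `[CH:3]#[C:2]c1ccccn1`, has a carbon-carbon triple bond: C3 at its end bears a hydrogen, and C2 bears a pyridine ring, attached at the ring carbon next to the ring nitrogen.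

What is to be broken? Each bonded pair stays bonded: O8-N9 is drawn double and C3-C2 triple in the reactants, and in the product both are bonds of the new ring.

What shape does the path pass through? At the saddle point the reacting atoms form a ring of five atoms.

What is new in the product? The molecule `c1ccc(-[c:2]2[cH:3][o:8][n:9][n:7]2)nc1` has a five-membered ring and carries no formal charges; C3 now bears O8 and its hydrogen, and C2 bears N7 and the pyridine ring.

Both barriers are electronic energies in the gas phase, counted from the separated molecules, on geometries from B3LYP-D3(BJ)/def2-SVP.

+3.4 kcal/mol: by so much this step's barrier moves from B3LYP-D3(BJ)/def2-SVP, 23.7 kcal/mol, to B3LYP-D3(BJ)/def2-TZVP, 27.1 kcal/mol.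

That move has a median of +3.2 kcal/mol in its class (119 steps computed alike) and runs from +2.9 kcal/mol to +3.5 kcal/mol in eight of ten: this step lies inside that span.

Take the barrier at B3LYP-D3(BJ)/def2-SVP of a next step computed alike and add the median of its class; the barrier at B3LYP-D3(BJ)/def2-TZVP should lie within 0.3 kcal/mol of that: eight of ten or more of the counted steps lay inside.

This step's own barriers, 23.7 kcal/mol at B3LYP-D3(BJ)/def2-SVP and 27.1 kcal/mol at B3LYP-D3(BJ)/def2-TZVP, differ by 3.4 kcal/mol; the sum with the median, 26.9 kcal/mol, is 0.2 kcal/mol off, within the allowance.

This step belongs to the 119 steps counted.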